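Start with the drawing: `O=Cc1ccc[n:3][c:7]1[N:8]=[N+:9]=[N-:5]>>O=Cc1ccc[n:3]2[n:5][n:9][n:8][c:7]12`. The pyridine ring nitrogen N3 sits right beside C7, and C7 carries the azide chain through N8, with N9 in the middle and N5 at the far end. The ring carbon on the other side of C7 bears the formyl group. Only one bond forms, N3-N5, and none breaks. The product as drawn has a five-membered ring fused to the six-membered one. The step drawn here, read from left to right, is an azide-tetrazole ring closure.

From the structures, the forecaster reasoned that N3 must use its lone pair to make the new bond. It expected the formyl group to drain electron density from the ring, and that should slow the closure. The forecaster argued that the chain would have to bend out of line at N9 while the bond forms. Rotating the chain so that N5 faces N3 should add to the effective barrier. On the end point, the closed ring should usually come out slightly ahead of the open azide. The forecaster expected the formyl group to erode that advantage and leave the two forms almost level, with the fused ring marginally lower.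

Time to put an energy on this closure. Energies are given in electronic energy at ωB97M-V/def2-TZVP//B3LYP-D3(BJ)/def2-SVP in the gas phase, unless something else is named, and a barrier is counted from the reactant at its lowest located minimum. For the climb from azide to saddle point, the calculation gives a barrier of 19.9 kcal/mol in electronic energy above the reactant at its lowest located minimum at ωB97M-V/def2-TZVP//B3LYP-D3(BJ)/def2-SVP in the gas phase. The blind forecast of 23.0 kcal/mol for the barrier in electronic energy above the reactant at its lowest located minimum at ωB97M-V/def2-TZVP//B3LYP-D3(BJ)/def2-SVP in the gas phase lies 3.1 kcal/mol over the calculated value.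

A chemist planning around that figure should know which kind of energy it is. Zero-point energy comes in next, with a barrier of 19.4 kcal/mol in electronic energy with zero-point energy above the reactant at its lowest located minimum at ωB97M-V/def2-TZVP//B3LYP-D3(BJ)/def2-SVP in the gas phase. Enthalpy is the following kind, at a barrier of 18.8 kcal/mol in enthalpy above the reactant at its lowest located minimum at ωB97M-V/def2-TZVP//B3LYP-D3(BJ)/def2-SVP in the gas phase. The harmonic treatment of free energy brings a barrier of 20.2 kcal/mol in free energy (harmonic, 1 atm) above the reactant at its lowest located minimum at ωB97M-V/def2-TZVP//B3LYP-D3(BJ)/def2-SVP in the gas phase. Handling the low modes after Grimme leaves a barrier of 20.1 kcal/mol in free energy (low modes after Grimme, 1 atm) above the reactant at its lowest located minimum at ωB97M-V/def2-TZVP//B3LYP-D3(BJ)/def2-SVP in the gas phase. The standard state of a dissolved species is the fixed reference concentration at which its free energy is quoted. On that footing the harmonic treatment stands at a barrier of 20.2 kcal/mol in free energy (harmonic, 1 M) above the reactant at its lowest located minimum at ωB97M-V/def2-TZVP//B3LYP-D3(BJ)/def2-SVP in the gas phase. The Grimme treatment there has a barrier of 20.1 kcal/mol in free energy (low modes after Grimme, 1 M) above the reactant at its lowest located minimum at ωB97M-V/def2-TZVP//B3LYP-D3(BJ)/def2-SVP in the gas phase.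

Now keep the geometries and swap the method. The barrier in electronic energy above the reactant at its lowest located minimum in the gas phase, always with the saddle point and the minima on both sides as optimised at B3LYP-D3(BJ)/def2-SVP, comes to 20.4 kcal/mol at B3LYP-D3(BJ)/def2-SVP, 20.3 kcal/mol at B3LYP-D3(BJ)/def2-TZVP, 21.0 kcal/mol at M06-2X/6-31G(d), 19.8 kcal/mol at PBE0-D3(BJ)/def2-TZVP and 19.9 kcal/mol at ωB97M-V/def2-TZVP. Taking the shifts one at a time, going from B3LYP-D3(BJ)/def2-SVP to B3LYP-D3(BJ)/def2-TZVP//B3LYP-D3(BJ)/def2-SVP, in electronic energy in the gas phase, moves the barrier, counted from the reactant at its lowest located minimum, by 0.1 kcal/mol, which counts as about the same. Next, going from B3LYP-D3(BJ)/def2-SVP to M06-2X/6-31G(d)//B3LYP-D3(BJ)/def2-SVP, in electronic energy in the gas phase, moves the barrier, counted from the reactant at its lowest located minimum, by 0.6 kcal/mol, which counts as about the same. Finally, going from B3LYP-D3(BJ)/def2-SVP to PBE0-D3(BJ)/def2-TZVP//B3LYP-D3(BJ)/def2-SVP, in electronic energy in the gas phase, moves the barrier, counted from the reactant at its lowest located minimum, by 0.6 kcal/mol, which counts as about the same.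

That leaves where the step leads. The path ends with a 2.1 kcal/mol reaction energy in electronic energy between the minima at the two ends of the path at B3LYP-D3(BJ)/def2-SVP in the gas phase. It also has a -3.6 kcal/mol reaction energy in electronic energy between the minima at the two ends of the path at ωB97M-V/def2-TZVP//B3LYP-D3(BJ)/def2-SVP in the gas phase. The closure shows a -3.6 kcal/mol reaction energy in electronic energy between the separate, relaxed molecules of the two sides at ωB97M-V/def2-TZVP//B3LYP-D3(BJ)/def2-SVP in the gas phase. The blind forecast of -2.0 kcal/mol for the reaction energy in electronic energy between the separate, relaxed molecules of the two sides at ωB97M-V/def2-TZVP//B3LYP-D3(BJ)/def2-SVP in the gas phase lies 1.6 kcal/mol over the calculated value and counts as a hit.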